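Start with what sits where on the ring. `C1=C[C@H](C2OCCO2)OC1` is a five-membered ring with one oxygen and one carbon-carbon double bond, and a dioxolane ring hangs on one of the two ring carbons bonded to that oxygen. With labels on the atoms that take part, the reaction is `C1COC([C@@H:6]2O[CH2:4][CH:3]=[CH:8]2)O1>>C1COC([c:6]2o[cH:4][cH:3][cH:8]2)O1.[H][H]`.

C6 is the substituted carbon: it carries the acetal carbon of the dioxolane, the ring oxygen, C8 and one hydrogen, H6. C4 stands on the other side of the ring oxygen, a methylene carbon with H4, a second hydrogen and a bond to C3. C3 and C8 are the two carbons of the drawn double bond, with C8 next to C6 and C3 next to C4. The acetal carbon stands one bond out from C6, with its two oxygens a bond further out, and none of their bonds changes in this reaction.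

On the product side stand `[cH:3]1[cH:4]o[c:6](C2OCCO2)[cH:8]1`, a furan with the same dioxolane on C6, and `[H][H]`. Read as a synthetic chemist reads a scheme, this is a dehydrogenation: no reagent stands on the arrow, and the only by-product is a hydrogen molecule. H6 comes off C6 and H4 comes off C4, two carbons that share the ring oxygen as a neighbour, and the two hydrogens leave bonded to each other. C4 keeps its second hydrogen, while C6 ends up with none. Inside the ring, C8-C3 drops to a single bond, C6-C8 rises to a double bond and C3-C4 rises to a double bond. The ring oxygen keeps both of its bonds, and the ring stays five-membered, now with two drawn double bonds in place of one.

What does it cost to take H6 and H4 off the ring in this one step?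

No structure was relaxed in a solvent: each number there rests on single points at the gas-phase geometries and is set against the gas phase; energies are electronic, at B3LYP-D3(BJ)/def2-SVP, the barrier counted from the minimum at the reactant end of the path; 0.5 kcal/mol or less counts as about the same.

For this step the calculation finds a barrier of 53.5 kcal/mol in the gas phase.

In acetonitrile the conductor-like model lowers the barrier by 0.1 kcal/mol and SMD leaves it unchanged to the tenth of a kcal/mol: both count as about the same as in the gas phase.

In toluene the conductor-like model leaves the barrier unchanged to the tenth of a kcal/mol and SMD raises it by 0.2 kcal/mol: both count as about the same as in the gas phase.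

Acetonitrile and toluene leave the barrier about where the other does, 0.1 kcal/mol apart, both in the conductor-like model.

By charge is meant the IAO charge.

The named atoms are the ring carbons C6, C3, C4 and C8 and the hydrogens H4 and H6: H6-C6 breaks, C4-H4 breaks, H6-H4 forms, C6-C8 rises to a double bond, C3-C4 rises to a double bond and C8-C3 drops to a single bond.

At the transition state the named atoms bear 0.18 e less charge, signs aside, than at the reactant end of the path.

In every 100 steps computed alike whose named atoms bear over 0.10 e less charge, signs aside, at the transition state, acetonitrile in the conductor-like model lowers the barrier in 31, raises it in 33 and leaves it about the same in 36: this step belongs to the 36 with about the same barrier; in SMD acetonitrile leaves this step's barrier about the same.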